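The ring in which the bonds change is drawn in this reaction: `FC(F)(F)[C:1]#[N+:7][O-:2].O=C1C=CC(=O)N1C[CH:9]=[CH2:5]>>O=C1C=CC(=O)N1C[C@@H:9]1[C:1](C(F)(F)F)=[N:7][O:2][CH2:5]1`. Its five atoms are C1, N7 and O2 of the nitrile oxide, and C9 and C5 of the alkene. The trifluoromethyl group stands on C1, and C9 carries the methylene group that leads to the ring nitrogen of the imide.

As drawn, from left to right, this step is a 1,3-dipolar cycloaddition of a nitrile oxide to an alkene.

C1-C9 and O2-C5 are the new bonds, and C9-C5 drops to a single bond. The link between C1 and N7 is drawn triple on the left and double on the right.

What does it cost to reach the saddle point of this step? And if somebody quotes that cost as one number, what has to be known about that number: which kind of energy, counted from where, at which level? A height means nothing until those terms are named. The setting, unless another is named: electronic energy, ωB97M-V/def2-TZVP//B3LYP-D3(BJ)/def2-SVP, the gas phase, with a barrier measured from the separated molecules. On those terms the calculation finds a 10.6 kcal/mol barrier at ωB97M-V/def2-TZVP//B3LYP-D3(BJ)/def2-SVP in the gas phase, in electronic energy, above the separated molecules.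

What happens to that figure as each further term comes in? Zero-point energy is the vibrational energy that a molecule retains even in its lowest quantum state. Counting it brings an 11.5 kcal/mol barrier at ωB97M-V/def2-TZVP//B3LYP-D3(BJ)/def2-SVP in the gas phase, in electronic energy with zero-point energy, above the separated molecules. The barrier, counted from the separated molecules, moves by 0.9 kcal/mol when electronic energy with zero-point energy takes the place of electronic energy at B3LYP-D3(BJ)/def2-SVP in the gas phase: the two values count as about the same. Enthalpy is the next kind to ask about, and for it the saddle point has a 10.9 kcal/mol barrier at ωB97M-V/def2-TZVP//B3LYP-D3(BJ)/def2-SVP in the gas phase, in enthalpy, above the separated molecules. The barrier, counted from the separated molecules, moves by 0.3 kcal/mol when enthalpy takes the place of electronic energy at B3LYP-D3(BJ)/def2-SVP in the gas phase: the two values count as about the same.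

Free energy needs two further choices named: the treatment of the low modes and the standard state. With harmonic modes and a standard pressure, the calculation arrives at a 25.5 kcal/mol barrier at ωB97M-V/def2-TZVP//B3LYP-D3(BJ)/def2-SVP in the gas phase, in free energy (harmonic, 1 atm), above the separated molecules. The barrier, counted from the separated molecules, rises by 14.9 kcal/mol when free energy (harmonic, 1 atm) takes the place of electronic energy at B3LYP-D3(BJ)/def2-SVP in the gas phase. A change of standard state brings a 23.6 kcal/mol barrier at ωB97M-V/def2-TZVP//B3LYP-D3(BJ)/def2-SVP in the gas phase, in free energy (harmonic, 1 M), above the separated molecules. The barrier, counted from the separated molecules, rises by 13.0 kcal/mol when free energy (harmonic, 1 M) takes the place of electronic energy at B3LYP-D3(BJ)/def2-SVP in the gas phase. The other treatment of the low modes yields a 26.0 kcal/mol barrier at ωB97M-V/def2-TZVP//B3LYP-D3(BJ)/def2-SVP in the gas phase, in free energy (low modes after Grimme, 1 atm), above the separated molecules. The barrier, counted from the separated molecules, rises by 15.4 kcal/mol when free energy (low modes after Grimme, 1 atm) takes the place of electronic energy at B3LYP-D3(BJ)/def2-SVP in the gas phase. Its counterpart at the molar standard state is a 24.1 kcal/mol barrier at ωB97M-V/def2-TZVP//B3LYP-D3(BJ)/def2-SVP in the gas phase, in free energy (low modes after Grimme, 1 M), above the separated molecules. The barrier, counted from the separated molecules, rises by 13.5 kcal/mol when free energy (low modes after Grimme, 1 M) takes the place of electronic energy at B3LYP-D3(BJ)/def2-SVP in the gas phase.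

Now hold the geometries fixed and return to electronic energy. What does each level of theory give for this one saddle point? The barrier in electronic energy above the separated molecules in the gas phase, always with the saddle point and the minima on both sides as optimised at B3LYP-D3(BJ)/def2-SVP, comes to 5.0 kcal/mol at B3LYP-D3(BJ)/def2-SVP, 3.1 kcal/mol at B3LYP-D3(BJ)/6-31G(d), 6.0 kcal/mol at PBE0-D3(BJ)/def2-SVP, 10.6 kcal/mol at ωB97X-D/6-311+G(d,p) and 10.6 kcal/mol at ωB97M-V/def2-TZVP. How far does each stand from the level of the geometry itself? Set against B3LYP-D3(BJ)/def2-SVP, B3LYP-D3(BJ)/6-31G(d)//B3LYP-D3(BJ)/def2-SVP lowers the barrier, counted from the separated molecules, by 1.9 kcal/mol; both barriers are in electronic energy in the gas phase. Next, set against B3LYP-D3(BJ)/def2-SVP, PBE0-D3(BJ)/def2-SVP//B3LYP-D3(BJ)/def2-SVP moves the barrier, counted from the separated molecules, by 1.0 kcal/mol: the two values count as about the same; both barriers are in electronic energy in the gas phase. Finally, set against B3LYP-D3(BJ)/def2-SVP, ωB97X-D/6-311+G(d,p)//B3LYP-D3(BJ)/def2-SVP raises the barrier, counted from the separated molecules, by 5.6 kcal/mol; both barriers are in electronic energy in the gas phase.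

Where does the step lead, once the ring has closed? The path ends with a -42.0 kcal/mol reaction energy at B3LYP-D3(BJ)/def2-SVP in the gas phase, in electronic energy, between the minima at the two ends of the path. The step shows a -50.4 kcal/mol reaction energy at ωB97M-V/def2-TZVP//B3LYP-D3(BJ)/def2-SVP in the gas phase, in electronic energy, between the minima at the two ends of the path.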